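A: Take the bonds that have to be made and broken in `CC(C)(C)[C:9]#[N+:6][CH-:8][C:4](C(F)(F)F)=[CH2:3]>>CC(C)(C)[C:9]1=[N:6][CH:8]=[C:4](C(F)(F)F)[CH2:3]1`. C9-C3 is the one new bond, and as drawn nothing breaks outright.

B: Where do those two atoms sit on the left?

A: The open chain runs C9, N6, C8, C4, C3, and the two ends of that chain are the atoms that join. C9 bears the tert-butyl group, and C3 is the methylene end. The trifluoromethyl group stands on C4 on both sides of the arrow.

B: And what else changes in the drawing?

A: C4-C3 drops to a single bond. C8-C4 rises to a double bond. C9-N6 is drawn triple on the left and double on the right. On the left N6 carries a formal positive charge and C8 a formal negative charge, and the right side carries neither.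

B: What ring comes out of that?

A: The product `CC(C)(C)C1=NC=C(C(F)(F)F)C1` holds a five-membered ring with one nitrogen in it.

A: The step drawn here, read from left to right, is a 1,5-electrocyclisation of a C-vinyl nitrile ylide.

B: Then the open questions are about energy. How high is the saddle point on the way there? When somebody says "the barrier", which number is meant? How much of that number belongs to the saddle point, and how much to the way it is counted?

A: We start by fixing the count. Unless something else is named, barriers are counted from the reactant at its lowest located minimum and given in electronic energy, in the gas phase, at ωB97M-V/def2-TZVP//B3LYP-D3(BJ)/def2-SVP.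

A: The step then carries a 10.0 kcal/mol barrier above the reactant at its lowest located minimum, in electronic energy at ωB97M-V/def2-TZVP//B3LYP-D3(BJ)/def2-SVP in the gas phase.

B: That is one number for one saddle point. What do other levels make of the same structures?

A: Level after level on the same structures (the saddle point and the minima on both sides, from B3LYP-D3(BJ)/def2-SVP), the barrier in electronic energy above the reactant at its lowest located minimum in the gas phase reads 14.3 kcal/mol at B3LYP-D3(BJ)/def2-SVP, 13.5 kcal/mol at B3LYP-D3(BJ)/6-31G(d), 10.9 kcal/mol at ωB97X-D/6-311+G(d,p), 11.2 kcal/mol at ωB97X-D/def2-TZVP and 10.0 kcal/mol at ωB97M-V/def2-TZVP.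

B: Take them one at a time, against the level that produced the geometries. What does B3LYP-D3(BJ)/6-31G(d) do?

A: In electronic energy in the gas phase, the change from B3LYP-D3(BJ)/def2-SVP to B3LYP-D3(BJ)/6-31G(d)//B3LYP-D3(BJ)/def2-SVP moves the barrier, counted from the reactant at its lowest located minimum, by 0.8 kcal/mol: the two values count as about the same.

B: And ωB97X-D/6-311+G(d,p)?

A: In electronic energy in the gas phase, the change from B3LYP-D3(BJ)/def2-SVP to ωB97X-D/6-311+G(d,p)//B3LYP-D3(BJ)/def2-SVP lowers the barrier, counted from the reactant at its lowest located minimum, by 3.4 kcal/mol.

B: And ωB97X-D/def2-TZVP?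

A: In electronic energy in the gas phase, the change from B3LYP-D3(BJ)/def2-SVP to ωB97X-D/def2-TZVP//B3LYP-D3(BJ)/def2-SVP lowers the barrier, counted from the reactant at its lowest located minimum, by 3.1 kcal/mol.

B: Where does the step lead?

A: The path has a reaction energy that comes to -41.9 kcal/mol between the minima at the two ends of the path, in electronic energy at B3LYP-D3(BJ)/def2-SVP in the gas phase. The step has a reaction energy that comes to -50.8 kcal/mol between the minima at the two ends of the path, in electronic energy at ωB97M-V/def2-TZVP//B3LYP-D3(BJ)/def2-SVP in the gas phase.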